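`Fc1cc(F)c[c:9]([S@@+:5]([CH2-:6])[CH2:2][CH3:1])c1`

Let us look at the board. S5 carries three groups: the difluorophenyl ring through C9, an ethyl group through C2, and a methylene, C6, with the negative charge drawn on it and the positive charge drawn on S5. The ethyl group ends in C1, and C1 bears H1. Here is the step as drawn: `Fc1cc(F)c[c:9]([S@@+:5]([CH2-:6])[CH2:2][CH3:1])c1>>Fc1cc(F)c[c:9]([S:5][CH3:6])c1.[CH2:2]=[CH2:1]`. Reading across, we see that H1-C6 forms, H1-C1 breaks and C2-S5 breaks. C1-C2 rises to a double bond, which gives ethylene, and C6 ends as the methyl group of the sulfide.

As drawn, from left to right, this step is an alpha',beta elimination of a free sulfonium ylide over five centres, the ylide carbon taking the beta hydrogen, giving an alkene and a sulfide.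

How high is this climb, and where does it end? From these structures one would expect C6 to act as an internal base on H1. The forecaster reasoned that so strong a base should take the proton at no large cost. The forecaster thought that an ordinary carbon-hydrogen bond at C1 and a long stretch of C2-S5 would add to that cost. It reasoned that the difluorophenyl ring should have only a small net effect on the barrier. The forecaster pictured the reactant as a species with separated charge and weak ylidic bonding. The forecaster argued that a sulfide with a new carbon-hydrogen bond and ethylene with a new pi bond should lie strongly downhill of it.

Now we go to the saddle point itself. The setting, unless another is named: electronic energy, ωB97M-V/def2-TZVP//B3LYP-D3(BJ)/def2-SVP, the gas phase, with a barrier measured from the reactant at its lowest located minimum. The calculation gives a 21.0 kcal/mol barrier above the reactant at its lowest located minimum, in electronic energy at ωB97M-V/def2-TZVP//B3LYP-D3(BJ)/def2-SVP in the gas phase. The blind forecast of 22.0 kcal/mol for the barrier in electronic energy above the reactant at its lowest located minimum at ωB97M-V/def2-TZVP//B3LYP-D3(BJ)/def2-SVP in the gas phase lies 1.0 kcal/mol over the calculated value and counts as a hit.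

Let us walk through the kinds of energy at this same saddle point. Zero-point energy is the vibrational energy that a molecule keeps even in its lowest vibrational state. With it included we arrive at an 18.7 kcal/mol barrier above the reactant at its lowest located minimum, in electronic energy with zero-point energy at ωB97M-V/def2-TZVP//B3LYP-D3(BJ)/def2-SVP in the gas phase. Enthalpy brings us to an 18.3 kcal/mol barrier above the reactant at its lowest located minimum, in enthalpy at ωB97M-V/def2-TZVP//B3LYP-D3(BJ)/def2-SVP in the gas phase. Free energy comes next, with an 18.8 kcal/mol barrier above the reactant at its lowest located minimum, in free energy (harmonic, 1 atm) at ωB97M-V/def2-TZVP//B3LYP-D3(BJ)/def2-SVP in the gas phase. Changing the standard state gives an 18.8 kcal/mol barrier above the reactant at its lowest located minimum, in free energy (harmonic, 1 M) at ωB97M-V/def2-TZVP//B3LYP-D3(BJ)/def2-SVP in the gas phase. A Grimme treatment of the low modes yields a 19.0 kcal/mol barrier above the reactant at its lowest located minimum, in free energy (low modes after Grimme, 1 atm) at ωB97M-V/def2-TZVP//B3LYP-D3(BJ)/def2-SVP in the gas phase. With that treatment and the other standard state we stand at a 19.0 kcal/mol barrier above the reactant at its lowest located minimum, in free energy (low modes after Grimme, 1 M) at ωB97M-V/def2-TZVP//B3LYP-D3(BJ)/def2-SVP in the gas phase.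

We keep the same geometries and turn to other levels. The barrier in electronic energy above the reactant at its lowest located minimum in the gas phase, always with the saddle point and the minima on both sides as optimised at B3LYP-D3(BJ)/def2-SVP, comes to 12.6 kcal/mol at B3LYP-D3(BJ)/def2-SVP, 17.2 kcal/mol at M06-2X/6-31G(d), 17.5 kcal/mol at PBE0-D3(BJ)/def2-TZVP and 21.0 kcal/mol at ωB97M-V/def2-TZVP. Taking the geometry's own level as reference, going from B3LYP-D3(BJ)/def2-SVP to M06-2X/6-31G(d)//B3LYP-D3(BJ)/def2-SVP, in electronic energy in the gas phase, raises the barrier, counted from the reactant at its lowest located minimum, by 4.6 kcal/mol. Likewise, going from B3LYP-D3(BJ)/def2-SVP to PBE0-D3(BJ)/def2-TZVP//B3LYP-D3(BJ)/def2-SVP, in electronic energy in the gas phase, raises the barrier, counted from the reactant at its lowest located minimum, by 4.9 kcal/mol.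

Last come the continuum media. First, the barrier, counted from the reactant at its lowest located minimum, rises by 1.5 kcal/mol on the way from the gas phase into a conductor-like polarizable continuum model of acetonitrile, at B3LYP-D3(BJ)/def2-SVP, in electronic energy. Next, the barrier, counted from the reactant at its lowest located minimum, rises by 1.6 kcal/mol on the way from the gas phase into the SMD (solvation model based on density) continuum model of acetonitrile, at B3LYP-D3(BJ)/def2-SVP, in electronic energy. Then, the barrier, counted from the reactant at its lowest located minimum, moves by 0.8 kcal/mol on the way from the gas phase into a conductor-like polarizable continuum model of toluene, at B3LYP-D3(BJ)/def2-SVP, in electronic energy: the two values count as about the same. Finally, the barrier, counted from the reactant at its lowest located minimum, moves by 0.6 kcal/mol on the way from the gas phase into the SMD (solvation model based on density) continuum model of toluene, at B3LYP-D3(BJ)/def2-SVP, in electronic energy: the two values count as about the same.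

Where does the step lead? The path ends at a reaction energy that comes to -30.4 kcal/mol between the minima at the two ends of the path, in electronic energy at ωB97M-V/def2-TZVP//B3LYP-D3(BJ)/def2-SVP in the gas phase. The geometry's own level gives a reaction energy that comes to -34.9 kcal/mol between the minima at the two ends of the path, in electronic energy at B3LYP-D3(BJ)/def2-SVP in the gas phase. Parting the products, we arrive at a reaction energy that comes to -27.1 kcal/mol between the separate, relaxed molecules of the two sides, in electronic energy at ωB97M-V/def2-TZVP//B3LYP-D3(BJ)/def2-SVP in the gas phase. The blind forecast of -36.0 kcal/mol for the reaction energy in electronic energy between the separate, relaxed molecules of the two sides at ωB97M-V/def2-TZVP//B3LYP-D3(BJ)/def2-SVP in the gas phase lies 8.9 kcal/mol under the calculated value.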